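`CC(C)[C:6](/[CH:3]=[N:9]/C)=[N+:8]=[N-:4]`

Student: How does this open diazo compound turn into a ring, and what does its path look like?

Tutor: Let us take it patiently, and begin with the bonds N9-N4, C3-C6, N9-C3 and N8-N4 in `CC(C)[C:6](/[CH:3]=[N:9]/C)=[N+:8]=[N-:4]>>CC(C)[c:6]1[cH:3][n:9](C)[n:4][n:8]1`. As drawn, from left to right, this step is a ring closure of an alpha-diazoimine to a 1,2,3-triazole. N9-N4 is the bond that forms, and it closes the ring. It joins N4, the terminal nitrogen of the diazo group, to N9, the imine nitrogen that carries the methyl group. Read the reactant along its chain and you meet N4, N8, C6, C3 and N9 in that sequence. That chain has five atoms, so joining its two ends gives a five-membered ring. The drawing shows no bond that breaks. The isopropyl group stays on C6, and C3 keeps its hydrogen. The other three bonds on our list stay in place as bonds. Bond orders are Wiberg bond orders in the IAO basis. C3-C6 gains double-bond character. N9-C3 and N8-N4, both drawn double in the open chain, become ring bonds of the triazole, as does the C6-N8 double bond.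

That leaves three things open: how high the climb is, where its top lies on the path, and whether the path stops anywhere on the way. Energies come in now: the level is B3LYP-D3(BJ)/def2-SVP in the gas phase and the energies are given in electronic energy, unless something else is named; a barrier is counted from the minimum at the reactant end of the path. Take the atoms N9 and N4: 1% into the stretch of the path in which the bonds change, the electronic energy at B3LYP-D3(BJ)/def2-SVP in the gas phase stands at 5.9 kcal/mol above the minimum at the reactant end of the path; N9-N4 is 2.63 Å long (bond order 0.14).

How high is the pass on the way to the N9-N4 bond? The climb comes out as a 7.8 kcal/mol barrier in electronic energy above the minimum at the reactant end of the path at B3LYP-D3(BJ)/def2-SVP in the gas phase, alongside a 9.4 kcal/mol barrier in electronic energy above the minimum at the reactant end of the path at ωB97M-V/def2-TZVP//B3LYP-D3(BJ)/def2-SVP in the gas phase.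

Where on the path does the transition state for closing N9-N4 lie? The transition state lies at 30% of the stretch of the path in which the bonds change. Judged by how far the bond changes have come, the transition state is early.

How far has N9-N4 come at that point? 30% into the stretch of the path in which the bonds change, the electronic energy at B3LYP-D3(BJ)/def2-SVP in the gas phase stands at 7.8 kcal/mol above the minimum at the reactant end of the path; N9-N4 is 2.29 Å long (bond order 0.31).

At what point is N9-N4 half changed? N9-N4 is half changed at 62% of the stretch of the path in which the bonds change.

Does the path stop at an intermediate on the way to the N9-N4 bond? The path runs in one stage.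

Now turn to N9 and N4 once more: 98% into the stretch of the path in which the bonds change, the electronic energy at B3LYP-D3(BJ)/def2-SVP in the gas phase stands at 17.1 kcal/mol below the minimum at the reactant end of the path; N9-N4 is 1.43 Å long (bond order 1.17). At 98% of that stretch the path is not yet at its end: the energy there lies 7.5 kcal/mol above the minimum at the product end of the path. The calculation gives a reaction energy of -24.6 kcal/mol in electronic energy between the minima at the two ends of the path at B3LYP-D3(BJ)/def2-SVP in the gas phase.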